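I start with the drawing: `C[C:6](C)=[N+:3]=[N-:5].CN(C)C(=O)C[C:1]#[CH:4]>>CN(C)C(=O)C[C:1]1=[CH:4][C:6](C)(C)[N:3]=[N:5]1`. C6 is the diazo carbon and carries two methyl groups. N3 is bonded to C6, and N5 is the terminal nitrogen. On the other partner, C4 is the alkyne end and carries one hydrogen. C1 is the inner alkyne carbon, and a methylene group links it to the dimethylamide group.

The step drawn here, read from left to right, is a 1,3-dipolar cycloaddition of a diazo compound to an alkyne.

So I commit to the bonds. C6-C4 forms. N5-C1 forms. C6-N3 drops to a single bond. C4-C1 is drawn triple on the left and double on the right. The product as drawn holds a five-membered ring of C1, C4, C6, N3 and N5.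

Now the open questions. How high is the saddle point above the two molecules? How much energy separates the two sides? And how far do those numbers differ from level to level?

I fix the geometries next. The saddle point and the minima on both sides were optimised at B3LYP-D3(BJ)/def2-SVP. Every other level here is a single point on those geometries. The level is B3LYP-D3(BJ)/def2-SVP in the gas phase, the energies are given in electronic energy and a barrier is counted from the separated molecules, unless something else is named.

I take the geometry's own level as my reference. The calculation gives an 8.9 kcal/mol barrier in electronic energy above the separated molecules at B3LYP-D3(BJ)/def2-SVP in the gas phase. For the two sides, I write down a -58.7 kcal/mol reaction energy in electronic energy between the separate, relaxed molecules of the two sides at B3LYP-D3(BJ)/def2-SVP in the gas phase.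

I turn to M06-2X/6-31G(d). What does this single point give for the saddle point? It comes out as a 10.7 kcal/mol barrier in electronic energy above the separated molecules at M06-2X/6-31G(d)//B3LYP-D3(BJ)/def2-SVP in the gas phase. The two sides then stand at a -63.7 kcal/mol reaction energy in electronic energy between the separate, relaxed molecules of the two sides at M06-2X/6-31G(d)//B3LYP-D3(BJ)/def2-SVP in the gas phase. How far is that barrier from my reference? With B3LYP-D3(BJ)/def2-SVP as the reference, M06-2X/6-31G(d)//B3LYP-D3(BJ)/def2-SVP gives a barrier, counted from the separated molecules, that is 1.8 kcal/mol higher, in electronic energy in the gas phase.

I keep the same structures and move on to M06-2X/6-311+G(d,p). The saddle point now comes out as an 11.5 kcal/mol barrier in electronic energy above the separated molecules at M06-2X/6-311+G(d,p)//B3LYP-D3(BJ)/def2-SVP in the gas phase. For the two sides, I note a -59.0 kcal/mol reaction energy in electronic energy between the separate, relaxed molecules of the two sides at M06-2X/6-311+G(d,p)//B3LYP-D3(BJ)/def2-SVP in the gas phase. One last check against my reference remains. With B3LYP-D3(BJ)/def2-SVP as the reference, M06-2X/6-311+G(d,p)//B3LYP-D3(BJ)/def2-SVP gives a barrier, counted from the separated molecules, that is 2.6 kcal/mol higher, in electronic energy in the gas phase.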